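Notes to self on `CC[C:5](=O)[O:4]/[C:6](C)=[CH:7]\[C:8](C)=[N:1]\C>>CC[C:5](=O)[N:1](C)/[C:8](C)=[CH:7]\[C:6](C)=[O:4]`. N1-C5 has to form and O4-C5 has to break: one new bond and one lost bond, both at the acyl carbon C5. Between those two atoms runs the chain O4, C6, C7, C8, N1, and its bonds change as well: C8-C7 rises to a double bond, C6-O4 rises to a double bond, N1-C8 drops to a single bond, and C7-C6 drops to a single bond. The methyl groups on C6, C8 and N1 stay where they are, and so does the ethyl group on C5.

As drawn, from left to right, this step is a 1,5-shift of an acyl group from oxygen to nitrogen.

One saddle point lies on this path, and I want to pin down what I mean when I write "the barrier" for it. Which energy, counted from where? How high is the climb under that convention? How far does the number move when the level of theory changes on fixed geometries? And what does a continuum solvent do to it?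

Convention for these notes: unless something else is named, an energy here is an electronic energy at ωB97M-V/def2-TZVP on geometries from B3LYP-D3(BJ)/def2-SVP in the gas phase, and a barrier is counted from the reactant at its lowest located minimum. Under it, the saddle point has a barrier of 7.3 kcal/mol in electronic energy above the reactant at its lowest located minimum at ωB97M-V/def2-TZVP//B3LYP-D3(BJ)/def2-SVP in the gas phase.

Now the level of theory: keeping the structures of the saddle point and of the minima on both sides as B3LYP-D3(BJ)/def2-SVP gave them, the barrier in electronic energy above the reactant at its lowest located minimum in the gas phase is 5.3 kcal/mol at B3LYP-D3(BJ)/def2-SVP, 5.8 kcal/mol at B3LYP-D3(BJ)/6-31G(d), 7.4 kcal/mol at M06-2X/6-311+G(d,p), 3.4 kcal/mol at PBE0-D3(BJ)/def2-SVP and 7.3 kcal/mol at ωB97M-V/def2-TZVP.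

Each of these can also be set against the level that produced the geometries. Changing the basis set alone comes first: going from B3LYP-D3(BJ)/def2-SVP to B3LYP-D3(BJ)/6-31G(d)//B3LYP-D3(BJ)/def2-SVP, in electronic energy in the gas phase, moves the barrier, counted from the reactant at its lowest located minimum, by 0.6 kcal/mol, which counts as about the same. The second comparison changes the functional and the basis set: going from B3LYP-D3(BJ)/def2-SVP to M06-2X/6-311+G(d,p)//B3LYP-D3(BJ)/def2-SVP, in electronic energy in the gas phase, raises the barrier, counted from the reactant at its lowest located minimum, by 2.1 kcal/mol. The third changes the functional alone: going from B3LYP-D3(BJ)/def2-SVP to PBE0-D3(BJ)/def2-SVP//B3LYP-D3(BJ)/def2-SVP, in electronic energy in the gas phase, lowers the barrier, counted from the reactant at its lowest located minimum, by 1.9 kcal/mol.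

Last comes the medium, with two solvents and two continuum models for each. For the first solvent, going from the gas phase to a conductor-like polarizable continuum model of acetonitrile at B3LYP-D3(BJ)/def2-SVP, in electronic energy, lowers the barrier, counted from the reactant at its lowest located minimum, by 2.6 kcal/mol, and going from the gas phase to the SMD (solvation model based on density) continuum model of acetonitrile at B3LYP-D3(BJ)/def2-SVP, in electronic energy, lowers the barrier, counted from the reactant at its lowest located minimum, by 2.2 kcal/mol. For the second solvent, going from the gas phase to a conductor-like polarizable continuum model of toluene at B3LYP-D3(BJ)/def2-SVP, in electronic energy, lowers the barrier, counted from the reactant at its lowest located minimum, by 1.3 kcal/mol, and going from the gas phase to the SMD (solvation model based on density) continuum model of toluene at B3LYP-D3(BJ)/def2-SVP, in electronic energy, lowers the barrier, counted from the reactant at its lowest located minimum, by 1.1 kcal/mol.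

Where does the step lead? At its end, N1 carries the acyl group and O4 is a carbonyl oxygen in `CCC(=O)N(C)/C(C)=C\C(C)=O`.

The step has a reaction energy of -13.2 kcal/mol in electronic energy between the minima at the two ends of the path at B3LYP-D3(BJ)/def2-SVP in the gas phase.

It also has a reaction energy of -11.7 kcal/mol in electronic energy between the minima at the two ends of the path at ωB97M-V/def2-TZVP//B3LYP-D3(BJ)/def2-SVP in the gas phase.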